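What sits on the reacting atoms? Begin with the drawing: `CO[c:8]1o[cH:5][cH:3][cH:1]1.Fc1cc(F)cc([CH:6]=[O:4])c1>>CO[C@@:8]12O[C@@H:5]([CH:3]=[CH:1]1)[O:4][C@H:6]2c1cc(F)cc(F)c1`. C8 carries the methoxy group and the ring oxygen. C5, on the other side of that oxygen, carries a hydrogen. C6 is the aldehyde carbon, bearing its hydrogen and the phenyl ring with two fluorines, and O4 is its carbonyl oxygen.

As drawn, from left to right, this step is a hetero-Diels-Alder reaction of a diene with a heterodienophile.

Which bonds have to change? Two bonds form, C8-C6 and C5-O4. C6-O4 drops to a single bond. C8-C1 and C3-C5 drop to single bonds, and C1-C3 rises to a double bond. The product is a bridged bicycle in which C8 keeps the methoxy group and C5 holds two oxygens.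

What can be said about the energy from the structures alone? The forecaster reasoned that the methoxy group would raise the energy of the ring's pi system. It expected the two fluorines to make C6 more electrophilic. The forecaster argued that charge separation would go unrelieved without a solvent, which would keep the barrier up. The ring should also pay for its lost stabilisation, and a carbonyl pi bond would be a strong bond to give up. The forecaster judged that the two new single bonds should still leave the product below the separated reactants. The acetal centre at C5 should help that balance. It expected a mildly exothermic reaction.

What does an energy refer to here? What follows is electronic energy at ωB97M-V/def2-TZVP on geometries from B3LYP-D3(BJ)/def2-SVP in the gas phase, with each barrier counted from the separated molecules, wherever nothing else is named. How high is the saddle point? The calculation finds a 23.1 kcal/mol barrier above the separated molecules, in electronic energy at ωB97M-V/def2-TZVP//B3LYP-D3(BJ)/def2-SVP in the gas phase. On that height, the blind forecast of 24.0 kcal/mol for the barrier in electronic energy above the separated molecules at ωB97M-V/def2-TZVP//B3LYP-D3(BJ)/def2-SVP in the gas phase lies 0.9 kcal/mol over the calculated value and counts as a hit.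

Does this number belong to one method alone? Keeping the structures of the saddle point and of the minima on both sides as B3LYP-D3(BJ)/def2-SVP gave them, the barrier in electronic energy above the separated molecules in the gas phase is 21.6 kcal/mol at B3LYP-D3(BJ)/def2-SVP, 29.2 kcal/mol at B3LYP/6-31G(d), 17.8 kcal/mol at PBE0-D3(BJ)/def2-SVP, 24.1 kcal/mol at ωB97X-D/6-311+G(d,p) and 23.1 kcal/mol at ωB97M-V/def2-TZVP. Each departure from the geometry's own method deserves a line. Set against B3LYP-D3(BJ)/def2-SVP, B3LYP/6-31G(d)//B3LYP-D3(BJ)/def2-SVP raises the barrier, counted from the separated molecules, by 7.6 kcal/mol; both barriers are in electronic energy in the gas phase. Next, set against B3LYP-D3(BJ)/def2-SVP, PBE0-D3(BJ)/def2-SVP//B3LYP-D3(BJ)/def2-SVP lowers the barrier, counted from the separated molecules, by 3.8 kcal/mol; both barriers are in electronic energy in the gas phase. Then, set against B3LYP-D3(BJ)/def2-SVP, ωB97X-D/6-311+G(d,p)//B3LYP-D3(BJ)/def2-SVP raises the barrier, counted from the separated molecules, by 2.5 kcal/mol; both barriers are in electronic energy in the gas phase.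

Where does the step lead? The path has a reaction energy of 4.2 kcal/mol between the minima at the two ends of the path, in electronic energy at ωB97M-V/def2-TZVP//B3LYP-D3(BJ)/def2-SVP in the gas phase. The method of the geometries yields a reaction energy of 11.6 kcal/mol between the minima at the two ends of the path, in electronic energy at B3LYP-D3(BJ)/def2-SVP in the gas phase. The separate molecules yield a reaction energy of -1.4 kcal/mol between the separate, relaxed molecules of the two sides, in electronic energy at ωB97M-V/def2-TZVP//B3LYP-D3(BJ)/def2-SVP in the gas phase. The blind forecast of -8.0 kcal/mol for the reaction energy in electronic energy between the separate, relaxed molecules of the two sides at ωB97M-V/def2-TZVP//B3LYP-D3(BJ)/def2-SVP in the gas phase lies 6.6 kcal/mol under the calculated value.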